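The groups next to the metal open this step, with the ketone partner drawn beside the hydride complex: `CC(=O)N[C@@H](C[C:2](c1ccco1)=[O:7])c1cccc([N+](=O)[O-])c1.[MnH:6]<-1<-2(<-[C-]#[O+])(<-[C-]#[O+])<-[NH:3](CC[P:1]2(C(C)C)C(C)C)CC[P:8]1(C(C)C)C(C)C>>CC(=O)N[C@@H](C[C@H:2](c1ccco1)[O-:7])c1cccc([N+](=O)[O-])c1.[Mn+:6]<-1<-2(<-[C-]#[O+])(<-[C-]#[O+])<-[P:1](C(C)C)(CC[NH:3]1CC[P:8]2(C(C)C)C(C)C)C(C)C`

In the starting complex Mn6 holds two carbon monoxide ligands and an amine pincer with two diisopropylphosphino arms. The same metal also carries H6 as a hydride, the pincer nitrogen N3 carries H3, and P1 and P8 are the phosphorus atoms of its arms. An arrow in the drawing is a bond whose two electrons come from the ligand. The source of both geometries and energies is a neural network potential, OrbMol v2. In the partner, C2 bears O7 as a carbonyl oxygen, a furan ring, and a side chain that ends in an acetylamino group and a nitrophenyl ring. In the drawing C2-H6 forms, and Mn6-H6 breaks. The drawing shows a hydride transfer from manganese to a carbonyl carbon, which gives an ion pair.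

The drawing leaves some matters open. Do the partners meet before the step, or stay apart? The two molecules make up a single complex at the start. Which spin state holds along the path? The complex was treated as a singlet at all three points. What do the bonds look like before the step and after it? Bond lengths at the start and the end are left out, as too few were checked.

How far has H6 travelled between Mn6 and C2 in the transition structure? At the transition state C2-H6 is 1.61 Å, and Mn6-H6 is 1.75 Å in the transition state. Has the carbonyl given way yet, and has N3-H3 begun to feel O7? O7-C2 is 1.25 Å at the transition state, and N3-H3 stands at 1.02 Å at the saddle point. At the saddle point O7···H3 stands at 2.07 Å. Does the pincer keep its hold on the metal there? Mn6-N3 is 2.15 Å at the transition state, and at the saddle point Mn6-P1 comes to 2.31 Å. Mn6-P8 is 2.28 Å in the transition state.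

After the step, the drawing puts H6 on C2, leaves O7 as an alkoxide oxygen, and gives Mn6 a positive charge. Does H6 part from the metal entirely? The drawing omits it, but at the end H6 is still held by Mn6 as well. Where does the charged oxygen find a partner? The step ends at an ion pair, in which O7 is held by H3 on N3.

How much energy does the passage cost, and how far uphill does it end? OrbMol v2 aims to copy ωB97M-V/def2-TZVPD; a small network taught at this level on like steps corrected its electronic energies. Zero-point energy is missing from the electronic energies, and a hydrogen moves in this step. Energies are gas-phase electronic energy, measured from the first minimum. The path passes over a saddle point 8.8 kcal/mol above the start. A single arrangement and conformer of the partners was followed, and a lower one is not ruled out. The end lies 4.4 kcal/mol above the start, which leaves a return barrier of 4.4 kcal/mol. Only this one step of the cycle was computed.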